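`CO[C:2]1=[CH:7][CH:8]=[CH:5][C@@H:3]1[SiH3:6]>>CO[C@@:2]1([SiH3:6])[CH:7]=[CH:8][CH:5]=[CH:3]1`

`Brc1ccc([C:2]2=[CH:7][CH:8]=[CH:5][C@@H:3]2[SiH3:6])cc1>>Brc1ccc([C@:2]2([SiH3:6])[CH:3]=[CH:5][CH:8]=[CH:7]2)cc1`

As drawn, from left to right, either reaction is a [1,5]-sigmatropic shift of a silyl group around a cyclopentadiene ring.

Same in both: the ring, the silyl group and every atom that changes a bond. Each reactant is a cyclopentadiene, a five-membered carbon ring, with a silyl group of three hydrogens on silicon. In the reactant, C3 is the saturated ring carbon: it holds one hydrogen and Si6, and it is bonded to C2 and C5. Si6-C2 forms and Si6-C3 breaks, in the same step. Around the ring, C3-C5 and C7-C8 rise to double bonds, while C2-C7 and C8-C5 drop to single bonds. One thing differs: the group on C2. In the methoxy member, C2 carries a methoxy group through its oxygen. In the 4-bromophenyl member, C2 carries a benzene ring through a ring carbon, with bromine para to that carbon. Either way the changed group sits directly on a reacting atom, the one where the new bond to Si6 forms. Each product is again a cyclopentadiene, now with C2 as its saturated ring carbon, holding Si6 and the group on the same atom; C3 keeps its hydrogen.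

Either member's barrier starts from the reactant at its lowest located minimum; the geometries come from B3LYP-D3(BJ)/def2-SVP for both levels; the barriers are given in electronic energy, in the gas phase; a gap is called only where it is larger than 1.0 kcal/mol.

At B3LYP/def2-SVP, the methoxy member has a barrier of 21.9 kcal/mol and the 4-bromophenyl member one of 17.8 kcal/mol; between the two lies a gap of 4.1 kcal/mol, the 4-bromophenyl member being the lower.

At B3LYP-D3(BJ)/def2-SVP the calculation gives 20.9 kcal/mol for the methoxy member and 17.2 kcal/mol for the 4-bromophenyl member: the two lie 3.7 kcal/mol apart, and the 4-bromophenyl member has the lower barrier.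

With the change of level the methoxy member's barrier moves by -1.0 kcal/mol and the 4-bromophenyl member's by -0.6 kcal/mol; the 4-bromophenyl member's barrier less the methoxy member's makes a gap of -4.1 kcal/mol before the change and of -3.7 kcal/mol after, a move of 0.4 kcal/mol.

Taking the counted pairs of the class together, 132 pairs of 107 reactions, the same change of level moves a barrier by 0.8 kcal/mol in the median and a pair's gap by 0.4 kcal/mol, sizes without sign; eight of ten gaps move by 0.6 kcal/mol or less; where the gap is called at B3LYP/def2-SVP, in 102 pairs, the order holds at B3LYP-D3(BJ)/def2-SVP in 94, turns in none and is too close to call in 8; this pair is one of those counted.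

Turning to a further pair of the class, the gap at B3LYP-D3(BJ)/def2-SVP is estimated as the gap at B3LYP/def2-SVP, plus or minus 0.6 kcal/mol in eight cases of ten; a barrier by itself moves by 0.8 kcal/mol in the median, at least twice as far as a gap (0.4 kcal/mol); these numbers leave aside how near either level comes to the truth.

Here the gap moves by 0.4 kcal/mol, which is within the allowance of 0.6 kcal/mol; the order of the two holds, with the 4-bromophenyl member the lower at B3LYP/def2-SVP as at B3LYP-D3(BJ)/def2-SVP.

How often such an estimate holds was counted on some computed cases of the class; for further cases it may hold less often.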